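Two bonds to account for in `C/[CH:6]=[CH:4]/[C:3](C)(C)[S:2][C:5]#[N:1]>>C[C@H:6]([CH:4]=[C:3](C)C)[N:1]=[C:5]=[S:2]`: N1-C6 forms and S2-C3 breaks. C3 carries two methyl groups and C6 carries one. Sulfur starts out on C3 and nitrogen ends up on C6, and the atoms between them have to rearrange their bonds to allow it. C3-C4 rises to a double bond and C4-C6 drops to a single bond. At the other end of the chain, C5-S2 rises to a double bond and N1-C5 drops to a double bond. The product carries its isothiocyanate group on C6.

The step drawn here, read from left to right, is a [3,3]-sigmatropic rearrangement of an allylic cyanate or thiocyanate to an isocyanate or isothiocyanate.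

I take the saddle point and the minima on both sides as optimised at B3LYP-D3(BJ)/def2-SVP in the gas phase; every other level is a single point on those structures. At the saddle point the reacting atoms form a ring of six atoms. Three things are open for someone planning to run this. How high is the barrier to that ring? What reaction energy goes with the whole step? And how far do those figures differ from one level to the next?

Unless the sentence names something else, read every energy as electronic energy at B3LYP-D3(BJ)/def2-SVP in the gas phase and every barrier as measured from the reactant at its lowest located minimum. The climb to the saddle point comes out as a 13.5 kcal/mol barrier at B3LYP-D3(BJ)/def2-SVP in the gas phase, in electronic energy, above the reactant at its lowest located minimum. The whole step comes with a -11.4 kcal/mol reaction energy at B3LYP-D3(BJ)/def2-SVP in the gas phase, in electronic energy, between the reactant and the product, each at its lowest located minimum.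

Now the other levels, one name at a time. First comes a 14.7 kcal/mol barrier at B3LYP/def2-SVP//B3LYP-D3(BJ)/def2-SVP in the gas phase, in electronic energy, above the reactant at its lowest located minimum. Its partner for the whole step is a -13.7 kcal/mol reaction energy at B3LYP/def2-SVP//B3LYP-D3(BJ)/def2-SVP in the gas phase, in electronic energy, between the reactant and the product, each at its lowest located minimum. That pair of levels differs by the dispersion term alone. At B3LYP-D3(BJ)/def2-SVP, in electronic energy, the D3(BJ) dispersion term lowers the barrier, counted from the reactant at its lowest located minimum, by 1.2 kcal/mol.

The next pair of levels differs in basis set alone, and I take them in turn. One of them brings a 21.2 kcal/mol barrier at M06-2X/6-31G(d)//B3LYP-D3(BJ)/def2-SVP in the gas phase, in electronic energy, above the reactant at its lowest located minimum. For the whole step it brings a -7.2 kcal/mol reaction energy at M06-2X/6-31G(d)//B3LYP-D3(BJ)/def2-SVP in the gas phase, in electronic energy, between the reactant and the product, each at its lowest located minimum. Set against B3LYP-D3(BJ)/def2-SVP, M06-2X/6-31G(d)//B3LYP-D3(BJ)/def2-SVP raises the barrier, counted from the reactant at its lowest located minimum, by 7.7 kcal/mol; both barriers are in electronic energy in the gas phase. The other brings a 21.3 kcal/mol barrier at M06-2X/6-311+G(d,p)//B3LYP-D3(BJ)/def2-SVP in the gas phase, in electronic energy, above the reactant at its lowest located minimum. Its whole step comes with a -5.5 kcal/mol reaction energy at M06-2X/6-311+G(d,p)//B3LYP-D3(BJ)/def2-SVP in the gas phase, in electronic energy, between the reactant and the product, each at its lowest located minimum. Set against B3LYP-D3(BJ)/def2-SVP, M06-2X/6-311+G(d,p)//B3LYP-D3(BJ)/def2-SVP raises the barrier, counted from the reactant at its lowest located minimum, by 7.8 kcal/mol; both barriers are in electronic energy in the gas phase.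

Two levels remain. The first brings a 20.3 kcal/mol barrier at ωB97X-D/6-311+G(d,p)//B3LYP-D3(BJ)/def2-SVP in the gas phase, in electronic energy, above the reactant at its lowest located minimum. Its whole step comes with a -8.2 kcal/mol reaction energy at ωB97X-D/6-311+G(d,p)//B3LYP-D3(BJ)/def2-SVP in the gas phase, in electronic energy, between the reactant and the product, each at its lowest located minimum. Set against B3LYP-D3(BJ)/def2-SVP, ωB97X-D/6-311+G(d,p)//B3LYP-D3(BJ)/def2-SVP raises the barrier, counted from the reactant at its lowest located minimum, by 6.8 kcal/mol; both barriers are in electronic energy in the gas phase. The second brings a 22.3 kcal/mol barrier at ωB97M-V/def2-TZVP//B3LYP-D3(BJ)/def2-SVP in the gas phase, in electronic energy, above the reactant at its lowest located minimum. Its whole step comes with a -4.1 kcal/mol reaction energy at ωB97M-V/def2-TZVP//B3LYP-D3(BJ)/def2-SVP in the gas phase, in electronic energy, between the reactant and the product, each at its lowest located minimum. Set against B3LYP-D3(BJ)/def2-SVP, ωB97M-V/def2-TZVP//B3LYP-D3(BJ)/def2-SVP raises the barrier, counted from the reactant at its lowest located minimum, by 8.8 kcal/mol; both barriers are in electronic energy in the gas phase.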